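`C[N+:8]([B-:3](F)(F)[CH2:5][CH:7]=[CH2:4])=[C:6](C)C`

With the group on N8 changed from methyl in `C=CC[B-](F)(F)[N+](C)=C(C)C` to cyclopropyl in `C=CC[B-](F)(F)[N+](=C(C)C)C1CC1`, what becomes of the barrier to moving the allyl unit from boron to carbon?

The cyclopropyl member is drawn as `C[C:6](C)=[N+:8](C1CC1)[B-:3](F)(F)[CH2:5][CH:7]=[CH2:4]>>C[C:6](C)([CH2:4][CH:7]=[CH2:5])[N:8](C1CC1)[B:3](F)F`, and the methyl member as `C[N+:8]([B-:3](F)(F)[CH2:5][CH:7]=[CH2:4])=[C:6](C)C>>C[N:8]([B:3](F)F)[C:6](C)(C)[CH2:4][CH:7]=[CH2:5]`. In each reactant, B3 carries two fluorines and C5, the end of the allyl chain, and B3 is also bonded to N8. N8 is doubly bonded to C6, which carries two methyl groups. The drawing asks for one new bond and one lost bond: C4-C6 forms and C5-B3 breaks. Along the chain, C7-C5 rises to a double bond and C4-C7 drops to a single bond, while N8-C6 drops to a single bond. The varied group stands on N8. This atom neither gains nor loses a neighbour in the drawn step; it is bonded directly to C6, which gains C4, and to B3, which loses C5. Three questions are open. Does the barrier respond to a change at this position, and in which direction? Does the change shift the balance between C4-C6 and C5-B3? Does the step end at a different energy?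

For the energies that come next, the level is ωB97M-V/def2-TZVP//B3LYP-D3(BJ)/def2-SVP in the gas phase, the energies are given in electronic energy and a barrier is counted from the reactant at its lowest located minimum, unless something else is named. In the calculation, from the methyl member to the cyclopropyl member the barrier in electronic energy above the reactant at its lowest located minimum at ωB97M-V/def2-TZVP//B3LYP-D3(BJ)/def2-SVP in the gas phase goes down by 1.5 kcal/mol, from 22.8 kcal/mol to 21.3 kcal/mol.

Each member's transition state has its reacting atoms B3, C5, C7, C4, C6 and N8 in a ring of six atoms, in a boat shape. For the progress of the bonds, the charges are IAO charges and the bond orders are of Wiberg's kind, in the IAO basis, at B3LYP-D3(BJ)/def2-SVP. The varied group stands next to C6 and next to B3, and the two bonds to ask about are those at these atoms. Which of them has come further in the cyclopropyl member? There, C4-C6 and C5-B3 are about equally far along at the transition state of the cyclopropyl member. And in the methyl member? Here the computed structure gives the answer as well: at the transition state of the methyl member, C5-B3 and C4-C6 are about equally far along. Where along the path does the saddle point lie? The transition state is central in both members. Turning to the overall progress, the atoms of the ring and the evenness of the change, the two members are about the same in the mean share of their change in bond order that the two forming and breaking bonds have made, the charge on C4, the charge on C5, the charge on B3, the charge on C6 and the synchronicity, all at the transition state.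

Each product is drawn uncharged: B3 carries two fluorines and N8, and C6 carries two methyl groups, N8 and C4. At what energy does each step end? In the computed energies, the reaction energy in electronic energy between the reactant and the product, each at its lowest located minimum at ωB97M-V/def2-TZVP//B3LYP-D3(BJ)/def2-SVP in the gas phase for the cyclopropyl member, -16.7 kcal/mol, is lower than that for the methyl member, -14.6 kcal/mol.

How far does the difference in barrier hang on the method used for the energies? From the calculation that supplied the geometries, the barrier in electronic energy above the reactant at its lowest located minimum at B3LYP-D3(BJ)/def2-SVP in the gas phase for the methyl member, 18.4 kcal/mol, is higher than that for the cyclopropyl member, 16.9 kcal/mol.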